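`CC[C:1]([CH+][C:6](Cl)=[CH2:9])=[CH2:8]`

An ethyl group on C1 and a chlorine atom on C6: those are the two substituents you meet next to the reacting ends of `CC[C:1]([CH+][C:6](Cl)=[CH2:9])=[CH2:8]>>CC[C:1]1=C[C+:6](Cl)[CH2:9][CH2:8]1`. The step drawn here, read from left to right, is a 4 pi electrocyclic ring closure of a pentadienyl cation. What is the reactant, then? Read it along its backbone, a chain of five carbons running C8, C1, a central carbon, C6, C9, with the ethyl group and the chlorine atom as its only branches. The molecule carries one positive charge. Where do you find it as drawn? On the central carbon, which bears one hydrogen besides its two chain neighbours. On one side of that carbon lies C1, joined by a double bond to the methylene end C8. On the other side lies C6, joined by a double bond to the methylene end C9. Each methylene end bears two hydrogens and no other group. Which bonds change? C9-C8 forms, between the two methylene ends. C9-C6 drops to a single bond, and C1-C8 drops to a single bond, in the same step. And what is new in the product? You now have a five-membered ring, closed through the new bond between the two methylene carbons. C1 still bears the ethyl group and now has its double bond to the central carbon, inside the ring. C6 bears the chlorine atom and, as drawn, the formal positive charge. Barriers from the reactant at its lowest located minimum, in electronic energy, in the gas phase, on geometries optimised at B3LYP-D3(BJ)/def2-SVP. At B3LYP-D3(BJ)/def2-SVP this step's barrier is 6.8 kcal/mol, at B3LYP-D3(BJ)/def2-TZVP 6.0 kcal/mol: a move by -0.8 kcal/mol. For that change the class's median is +0.1 kcal/mol over 87 steps computed alike; eight of ten lie between -0.8 kcal/mol and +0.4 kcal/mol; this step lies at the lower edge of that span. Between B3LYP-D3(BJ)/def2-SVP and B3LYP-D3(BJ)/def2-TZVP the class's median move is small, +0.1 kcal/mol: on a next step of this class computed alike it is the allowance that counts: 0.9 kcal/mol around the barrier at B3LYP-D3(BJ)/def2-SVP with the median added, as in eight of ten or more of these steps. For this step the sum is 6.9 kcal/mol and the barrier at B3LYP-D3(BJ)/def2-TZVP 6.0 kcal/mol: 0.9 kcal/mol apart, within the allowance; without the median added the miss is 0.8 kcal/mol; this step is one of the 87 steps counted.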